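`[H]/N=[C:9]1/CO[C@H:4](C)[O:5]1>>[H]/N=[CH:9]/CO[C:4](C)=[O:5]` Which atom of the ring carbon that bears the methyl group and a hydrogen, or of its neighbours, is most negative at the transition state of the three places? The reactant `[H]/N=[C:9]1/CO[C@H:4](C)[O:5]1` is a five-membered ring with two ring oxygens, an exocyclic imine and a methyl group; the product `[H]/N=[CH:9]/CO[C:4](C)=[O:5]` is an open chain with an acetate ester and an aldimine. C9-H4 forms, while C4-H4 and C9-O5 break.

Atom by atom, the IAO charge, at B3LYP-D3(BJ)/def2-SVP, in e at the reactant end of the path, then at the transition state, then at the product end: H4 0.11, 0.00, 0.10; C4 0.29, 0.41, 0.52; O5 -0.36, -0.57, -0.44; C9 0.33, 0.30, 0.05. O5 is the ring oxygen that joins the imine carbon to the methyl-bearing carbon, and H4 is the hydrogen on that methyl-bearing carbon; O5 is more negative at the transition state than at either end of the path: by 0.21 e than at the reactant end, by 0.13 e than at the product end; H4 is more negative at the transition state than at either end of the path: by 0.11 e than at the reactant end, by 0.10 e than at the product end. C4 is the ring carbon that holds the methyl group and both ring oxygens in the reactant and is the carbonyl carbon of the ester in the product; on the way to the transition state C4 has become more positive by 0.12 e: the largest such shift among the named atoms.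

Once more in the order reactant end of the path, transition state, product end, the bonds that change have these Wiberg orders (IAO basis, at B3LYP-D3(BJ)/def2-SVP): C9-H4 0.00, 0.27, 0.92; C4-H4 0.91, 0.54, 0.00; C9-O5 1.04, 0.28, 0.01; C4-O5 0.90, 1.31, 1.79. C9 is the imine carbon, bonded in the ring to O5 and to a methylene group, and the reacting atoms form a ring of four atoms at the transition state; of the bonds that form or break, C9-O5, which breaks, has come furthest at the transition state, 73% of its change in bond order, and C9-H4, which forms, least, 29%. In the mode that belongs to the single imaginary frequency of 1299i cm-1 at the transition state, C9-H4 has the largest share of the stretching of the three forming and breaking bonds: 62%. Reactant end of the path, transition state, product end: in that order, the sum of the Wiberg orders of the changing bonds that end at one atom: O5 (C9-O5 and C4-O5): 1.94, 1.59, 1.80, the transition state's the lowest of the three; H4 (C9-H4 and C4-H4): 0.91, 0.81, 0.92, the transition state's the lowest of the three; C4 (C4-H4 and C4-O5): 1.81, 1.85, 1.79, all three within 0.10 of each other. Of every 100 named atoms, in the steps computed for this set as this one was, that have two or more changing bonds and are more negative at the transition state than at either end of the path, the sum of these bonds' orders is lowest at the transition state, by 0.10 or more against both ends, in 95, neither lowest nor highest by that much in 5, and highest in 0; O5 is one of the 95 with the lowest sum at the transition state; H4 is one of the 95 with the lowest sum at the transition state. For the passage of H4 across the four-membered ring of reacting atoms, with the opening of the ring at O5, the calculation gives an 83.0 kcal/mol barrier in electronic energy above the minimum at the reactant end of the path at ωB97M-V/def2-TZVP//B3LYP-D3(BJ)/def2-SVP in the gas phase.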